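`CC(C)(C)[CH:9]=[CH2:6].C[C:1](=[O:2])[O:8][OH:4]>>CC(C)(C)[C@@H:9]1[CH2:6][O:4]1.C[C:1]([OH:2])=[O:8]`

`Fc1ccccc1[CH:9]=[CH2:6].C[C:1](=[O:2])[O:8][OH:4]>>Fc1ccccc1[C@H:9]1[CH2:6][O:4]1.C[C:1]([OH:2])=[O:8]`

The pair shown is made of two reactions of a single class: each time, from left to right as drawn, an epoxidation of an alkene by a peracid (the Prilezhaev reaction).

The tert-butyl member and the 2-fluorophenyl member share the peracid `C[C:1](=[O:2])[O:8][OH:4]` on the left-hand side and acetic acid `C[C:1](=[O:8])[OH:2]` on the right-hand side. In that peracid the chain runs C1, O8, O4, H4, with O2 doubly bonded to C1. Beside it stands an alkene: `[CH2:6]=[CH:9]C(C)(C)C` in the tert-butyl member and `[CH2:6]=[CH:9]c1ccccc1F` in the 2-fluorophenyl member. Each alkene has a methylene end, C6, doubly bonded to C9. The right-hand side holds an epoxide next to the acid: `CC(C)(C)[C@@H:9]1[CH2:6][O:4]1` in the tert-butyl member and `Fc1ccccc1[C@H:9]1[CH2:6][O:4]1` in the 2-fluorophenyl member. An epoxide is a three-membered ring. In both members, C6-O4 forms, C9-O4 forms and H4-O2 forms. O4-H4 breaks and O4-O8 breaks. C6-C9 drops to a single bond, O8-C1 rises to a double bond, and C1-O2 drops to a single bond.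

The one group that is changed stands on C9: a tert-butyl group in the tert-butyl member, a 2-fluorophenyl group in the 2-fluorophenyl member. On the left-hand side it sits on the alkene carbon C9, and on the right-hand side on C9 as a ring carbon of the epoxide. Either way it is directly on an atom whose bonds change, and next to C6. The fluorine of the 2-fluorophenyl group stands three bonds away from C9.

Right-hand side less left-hand side, taken between the separate, relaxed molecules of the two sides: that is either member's reaction energy; reaction energies are ranked with their signs, the more negative being the lower, and not ranked at 1.0 kcal/mol or less apart; the reaction energies compared are electronic ones, for the gas phase; the structures of reactants and products were optimised once, at B3LYP-D3(BJ)/def2-SVP, and both levels use them.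

Taken at B3LYP-D3(BJ)/def2-SVP, the reaction energy is -49.1 kcal/mol in the tert-butyl member's case and -46.2 kcal/mol in the 2-fluorophenyl member's; the two differ by 2.9 kcal/mol, with the tert-butyl member the lower.

The reaction energies at ωB97M-V/def2-TZVP are -50.5 kcal/mol (the tert-butyl member) and -48.8 kcal/mol (the 2-fluorophenyl member): the tert-butyl member is lower in reaction energy by 1.7 kcal/mol.

The 2-fluorophenyl member's reaction energy less the tert-butyl member's equals the energy of an exchange on paper, in which the 2-fluorophenyl member's reaction runs forwards and the tert-butyl member's backwards.

The step from B3LYP-D3(BJ)/def2-SVP to ωB97M-V/def2-TZVP changes the reaction energy of the tert-butyl member by -1.4 kcal/mol and that of the 2-fluorophenyl member by -2.6 kcal/mol: the difference goes from +2.9 kcal/mol to +1.7 kcal/mol, a change of 1.2 kcal/mol.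

The count for this class covers 756 pairs built from 492 reactions: by size, reaction energies shift by 1.8 kcal/mol in the median and differences change by 0.2 kcal/mol; eight in ten differences change by no more than 0.5 kcal/mol; a lower member can be named at B3LYP-D3(BJ)/def2-SVP in 418 pairs: at ωB97M-V/def2-TZVP the same member is lower in 390, the other in none, and the call is too close in 28; the pairs counted for the class include this pair.

Looking ahead to the next pair of this class, estimate the difference at ωB97M-V/def2-TZVP by the one at B3LYP-D3(BJ)/def2-SVP; eight times out of ten the two lie within 0.5 kcal/mol; in 390 of the 418 ranked pairs the lower member stays the same; one reaction energy alone shifts by 1.8 kcal/mol in the median, at least double the 0.2 kcal/mol of a difference; the 0.5 kcal/mol reflects how the differences scatter, not how accurate either level is.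

The rule, applied to this pair, misses by 1.2 kcal/mol, outside the 0.5 kcal/mol allowed; the ranking is the same both times: the tert-butyl member lies lower at B3LYP-D3(BJ)/def2-SVP and at ωB97M-V/def2-TZVP.

How often such an estimate holds was counted on some computed cases of the class; for further cases it may hold less often.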